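`CC(=O)c1ccc([C@@:7]2(C(F)(F)F)[CH2:3][C:6](=O)[O:1]2)cc1`

The bonds to be made and broken among O1, C3, C6 and C7 can be read straight from the drawn reaction: `CC(=O)c1ccc([C@@:7]2(C(F)(F)F)[CH2:3][C:6](=O)[O:1]2)cc1>>CC(=O)c1ccc([C:7](C(F)(F)F)=[O:1])cc1.O=[C:6]=[CH2:3]`. The step drawn here, read from left to right, is a [2+2] cycloreversion of a beta-lactone to a ketene and a carbonyl compound. C3-C7 breaks and O1-C6 breaks, and these are the two bonds lost. The other two changes happen between atoms that are already joined by single bonds in the reactant, so the drawing shows no bond between atoms that were apart.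

The reactant `CC(=O)c1ccc([C@@:7]2(C(F)(F)F)[CH2:3][C:6](=O)[O:1]2)cc1` holds a four-membered ring. Going round that ring, the atoms are O1, C7, C3 and C6. O1 is the ring oxygen, and it links C6 to C7. C6 is the carbonyl carbon of the lactone, with a doubly bonded oxygen outside the ring and single bonds to O1 and C3. C3 is a plain methylene carbon carrying two hydrogens, and it links C6 to C7. C7 carries no hydrogen: its four partners are O1, C3, a trifluoromethyl group and a benzene ring. C7 is the stereocentre of the drawn reactant. The benzene ring carries an acetyl group para to C7, and the acetyl group has no part in the bond changes as drawn.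

C3-C6 rises to a double bond, which gives ketene, `[CH2:3]=[C:6]=O`, in which C6 now has a double bond on each side and C3 is a terminal methylene carbon. C7-O1 rises to a double bond, which gives the ketone `CC(=O)c1ccc([C:7](=[O:1])C(F)(F)F)cc1`, in which C7 now bears a carbonyl oxygen and is a stereocentre no longer.

The geometries come from B3LYP-D3(BJ)/def2-SVP; the barriers, electronic energies in the gas phase, count from the reactant at its lowest located minimum. At B3LYP/def2-SVP this step's barrier is 54.0 kcal/mol, at B3LYP-D3(BJ)/def2-SVP 53.0 kcal/mol: a move by -1.0 kcal/mol. The class's own record, 161 steps computed alike: a median move of -0.6 kcal/mol, eight of ten from -1.1 kcal/mol to 0.0 kcal/mol: this step lies inside that span. Add the class's median to a barrier at B3LYP/def2-SVP: in eight of ten or more of these steps the sum lay within 0.6 kcal/mol of the barrier at B3LYP-D3(BJ)/def2-SVP; on a next step of the class allow for as much. On this step itself 54.0 kcal/mol with the median added gives 53.4 kcal/mol, 0.4 kcal/mol from the 53.0 kcal/mol at B3LYP-D3(BJ)/def2-SVP: within that allowance.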